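Which groups sit on the reacting atoms? The step as drawn is `C[C:1]#[N+:3][O-:7].COC(=O)[C:8](Cl)=[CH2:6]>>COC(=O)[C@:8]1(Cl)[C:1](C)=[N:3][O:7][CH2:6]1`. On the left, a methyl group stands on C1, and a triple bond joins C1 to N3. N3 carries a formal positive charge and is bound to O7, which carries a formal negative charge. In the second molecule, C8 carries a chlorine atom and a methyl ester group, and its double bond runs to C6, a methylene end with two hydrogens.

Which ends of the two molecules meet? In the product C1 is bound to C8, and O7 is bound to C6. So C1-C8 forms and O7-C6 forms: two new bonds, one at each end of the chain C1, N3, O7.

What ring do these bonds close? Going round the product, the atoms run C8, C1, N3, O7, C6 and back to C8, a ring of five atoms as drawn. C1-N3 drops to a double bond and C8-C6 drops to a single bond. The drawn product carries no formal charges.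

What becomes of the substituents? The methyl group stays on C1, now a ring carbon. The chlorine atom and the ester group both stay on C8 and stand outside the ring. C8 thus has four different neighbours: chlorine, the ester carbon, C1 and C6. The product is drawn with one configuration at that carbon. C6 keeps its two hydrogens and now lies between O7 and C8.

And the transition state between these structures? There the reacting atoms form a ring of five atoms, and the ester carbonyl group is s-cis to the reacting C8-C6 double bond. What remains is the energy of that saddle point.

Energies are electronic, at B3LYP-D3(BJ)/def2-SVP; the barrier is counted from the complex of the two partners; each number in a solvent rests on single points at the gas-phase geometries and is set against the gas phase; 0.5 kcal/mol or less counts as about the same. The calculation finds a barrier of 15.4 kcal/mol in the gas phase.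

The conductor-like model raises the barrier by 0.7 kcal/mol in acetonitrile and raises it by 0.3 kcal/mol in toluene: the second counts as about the same as in the gas phase. SMD raises the barrier by 0.7 kcal/mol in acetonitrile and raises it by 0.7 kcal/mol in toluene. For each solvent the two continuum models, the conductor-like one and SMD, give barriers within 0.5 kcal/mol of each other.

By charge is meant the IAO charge. The labelled atoms are C1, the carbon with the methyl group, then N3 and O7, then C8, the carbon with the chlorine atom and the ester group, and C6, the methylene end; at them C1-C8 and O7-C6 form, C1-N3 drops to a double bond and C8-C6 drops to a single bond. At the transition state the labelled atoms bear 0.12 e less charge, signs aside, than at the reactant end of the path. Take 100 steps computed alike whose labelled atoms bear over 0.10 e less charge, signs aside, at the transition state: acetonitrile in the conductor-like model lowers the barrier in 31 of them, leaves it about the same in 37 and raises it in 32; this step is among the 32 with the higher barrier; in SMD acetonitrile raises this step's barrier.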